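Question: what happens to the bonds in the reaction `O=[C:5]1[CH:1]=[C:8](c2ccccc2)[C@@H:2]1Oc1ccccc1>>O=[C:5]=[CH:1]/[C:8](c1ccccc1)=[CH:2]/Oc1ccccc1`, and how high is its barrier?

No new bond has to be made between two atoms that stand apart, and one bond has to be broken: C5-C2 breaks. That one break opens the ring. In the reactant, a cyclobutenone, the atoms C5, C1, C8 and C2 make up a four-membered ring. C5 is the ketone carbon, C1 carries one hydrogen, C8 carries the phenyl group, and C2 carries one hydrogen and the phenoxy group. C1-C8 is the carbon-carbon double bond of the ring, and C2 is the one stereocentre as drawn.

With C5-C2 gone, the four carbons form an open chain in the order C5, C1, C8, C2. Now count neighbours. C5 is left with its oxygen and C1, two neighbours in place of three. C2 is left with its hydrogen, its oxygen and C8, three neighbours in place of four. The bonding pairs have to be redrawn to suit. C5-C1 rises to a double bond, and with the carbon-oxygen double bond at C5 this makes the ketene unit of the product. C8-C2 rises to a double bond, and C2 stops being a stereocentre. C1-C8 drops to a single bond. The product is a vinylketene, with the phenyl group still on C8 and the phenoxy group still on C2. Neither group appears in the list of changing bonds: each one is carried along on its carbon.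

So the drawn structures give one broken ring bond and three bonds of the chain redrawn. What they leave open is the height of the pass between ring and chain.

No structure was relaxed in a solvent: each number there rests on single points at the gas-phase geometries and is set against the gas phase; energies are electronic, at B3LYP-D3(BJ)/def2-SVP, the barrier counted from the minimum at the reactant end of the path; 0.5 kcal/mol or less counts as about the same. The calculation gives this ring opening a barrier of 20.5 kcal/mol in the gas phase. The conductor-like model raises the barrier by 1.5 kcal/mol in acetonitrile and raises it by 0.8 kcal/mol in toluene. SMD raises the barrier by 1.8 kcal/mol in acetonitrile and raises it by 1.3 kcal/mol in toluene. The conductor-like model and SMD lie within 0.5 kcal/mol of each other in the barrier, for each solvent. The charges are IAO charges. The labelled atoms are C5, the ketone carbon, C1, the carbon with one hydrogen beside it, C8, the carbon with the phenyl group, and C2, the carbon with the phenoxy group; at them C5-C2 breaks, C5-C1 rises to a double bond, C8-C2 rises to a double bond, and C1-C8 drops to a single bond. The labelled atoms bear about as much charge, whatever its sign, at the transition state as at the reactant end of the path. In every 100 steps computed alike whose labelled atoms bear about as much charge, signs aside, at the transition state, acetonitrile in the conductor-like model lowers the barrier in 46, raises it in 18 and leaves it about the same in 36: this step belongs to the 18 with the higher barrier; in SMD acetonitrile raises this step's barrier.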